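Look at the reactant, `COC(=O)C[C:6]1=[CH:3][C@H:1](C)[O:2][C:7](=O)[CH2:8]1`, and read off what sits on its reacting atoms: C1, a stereocentre as drawn, carries a methyl group and one hydrogen; C6 carries a methylene group that ends in a methyl ester; C8 is a methylene group; and C7 carries a carbonyl oxygen. The whole step, as drawn, is `COC(=O)C[C:6]1=[CH:3][C@H:1](C)[O:2][C:7](=O)[CH2:8]1>>COC(=O)C[C:6](/[CH:3]=[CH:1]/C)=[CH2:8].O=[C:7]=[O:2]`. The step drawn here, read from left to right, is a retro-hetero-Diels-Alder loss of carbon dioxide from a 3,6-dihydro-2-pyranone to a diene.

What are you looking at on the left? A ring of six atoms, a cyclic ester with one oxygen in the ring and one carbon-carbon double bond. In it, O2 links C1 to C7, and C6 and C3 share the double bond. And on the right? Two separate molecules: the open-chain diene `C=C(/C=C/C)CC(=O)OC` and carbon dioxide, `O=C=O`.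

Which bonds are gone? C8-C7 breaks, and C1-O2 breaks. Which bonds are new? C8-C6 rises to a double bond, which makes C8 the methylene end of the diene. C3-C1 rises to a double bond, drawn trans, with the methyl group on C1 and C6 on C3. O2-C7 rises to a double bond as well, and C7 now carries just the two oxygens. C6-C3 drops to a single bond.

Electronic energies in the gas phase are used throughout; the geometries come from B3LYP-D3(BJ)/def2-SVP and stay the same at both levels; a reaction energy is the difference between the separate, relaxed molecules of the two sides. From B3LYP-D3(BJ)/def2-SVP to B3LYP-D3(BJ)/def2-TZVP this step's reaction energy goes from 3.6 kcal/mol to -2.5 kcal/mol; the shift is -6.1 kcal/mol; the reaction energy's sign turns between the two levels. For this class (492 counted steps), the same change of level shifts the reaction energy by -6.4 kcal/mol in the median, by -7.1 kcal/mol to -5.9 kcal/mol in eight of ten; this step is among those counted and lies inside that span. As to a further step of the class, the estimate of the reaction energy at B3LYP-D3(BJ)/def2-TZVP is the value at B3LYP-D3(BJ)/def2-SVP less 6.4 kcal/mol, give or take 0.7 kcal/mol, as far as that span reaches from the median; that margin is on the change of level alone. Applied to this step, the rule turns 3.6 kcal/mol into -2.8 kcal/mol (less 6.4 kcal/mol), against -2.5 kcal/mol at B3LYP-D3(BJ)/def2-TZVP; the difference, 0.3 kcal/mol, is inside the margin. On the same geometries ωB97M-V/def2-TZVP gives this step a reaction energy of +3.9 kcal/mol. Whether the step is uphill or downhill therefore depends on the level.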